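`CCC(=O)[N-:7][N+:5](C)=[CH2:9].C[C:2]#[CH:6]>>CCC(=O)[N:7]1[N:5](C)[CH2:9][CH:6]=[C:2]1C`

`CCC(=O)[N-:7][N+:5](C)=[CH2:9].FC(F)(F)[C:2]#[CH:6]>>CCC(=O)[N:7]1[N:5](C)[CH2:9][CH:6]=[C:2]1C(F)(F)F`

One class holds both reactions shown: taken from left to right as drawn, either one is a 1,3-dipolar cycloaddition of an azomethine imine to an alkyne.

The azomethine imine on the left-hand side is the same molecule in the methyl member and in the trifluoromethyl member. Its reacting end consists of the methylene carbon C9, double-bonded to N5, which carries the positive formal charge, and N7, bonded to N5, which carries the negative formal charge. Beside it stands a terminal alkyne, with hydrogen on C6 and the varied group on C2. The right-hand side of each member is a single molecule with a five-membered ring and no formal charges. Its ring atoms, in order, are N7, N5, C9, C6 and C2. The new bonds of the right-hand side are C9-C6 and N7-C2. No bond breaks as drawn. The C9-N5 double bond drops to a single bond, and C6-C2, a triple bond on the left-hand side, stands as a double bond on the right-hand side. The one changed group is methyl in the methyl member and trifluoromethyl in the trifluoromethyl member. On the left-hand side it is bonded directly to the alkyne carbon C2, and on the right-hand side directly to the ring carbon C2, an atom whose bonds change.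

The structures of reactants and products were optimised once, at B3LYP-D3(BJ)/def2-SVP, and their harmonic frequencies come from that level too; lower means further towards the negative; at 1.0 kcal/mol or less apart, two reaction energies are too close to call; only the kind of energy changes; level and medium stay B3LYP-D3(BJ)/def2-SVP and the gas phase; one definition serves both members: right-hand side less left-hand side, taken between the separate, relaxed molecules of the two sides; the conditions behind a free energy are an ideal gas at 1 atm for each molecule, and 298.15 K; a product that is one molecule has less free motion than the two reactants had, and only the free energy counts that loss of entropy. In electronic energy the methyl member shows a reaction energy of -64.2 kcal/mol, the trifluoromethyl member one of -67.1 kcal/mol, so that the trifluoromethyl member lies 2.9 kcal/mol lower. Taken in free energy, the reaction energy is -46.7 kcal/mol in the methyl member's case and -49.3 kcal/mol in the trifluoromethyl member's; the two differ by 2.6 kcal/mol, with the trifluoromethyl member the lower. The trifluoromethyl member's reaction energy less the methyl member's equals the energy of an exchange on paper, in which the trifluoromethyl member's reaction runs forwards and the methyl member's backwards. The step from electronic energy to free energy changes the reaction energy of the methyl member by +17.5 kcal/mol and that of the trifluoromethyl member by +17.8 kcal/mol; that takes the difference from -2.9 kcal/mol to -2.6 kcal/mol: a change of 0.3 kcal/mol. In this class, where 263 pairs of 257 reactions are counted, a pair's difference changes by a median of 0.5 kcal/mol, against 18.0 kcal/mol for a reaction energy alone, both as sizes; in eight pairs out of ten the change is 1.0 kcal/mol or less; 197 pairs can be ranked in electronic energy, and in free energy the ranking is unchanged in 194, reversed in none and lost, as too close, in 3; the pairs counted for the class include this pair. For one more pair from the class, estimate the difference in free energy by the one in electronic energy; eight times out of ten the two lie within 1.0 kcal/mol; the lower member stays the lower in 194 of 197 pairs that can be ranked; for a single reaction energy the median shift is 18.0 kcal/mol: at least twice a difference's 0.5 kcal/mol; what is measured is the change of the kind of energy, not the error of the harmonic treatment. This pair's own difference changes by 0.3 kcal/mol between the two settings, within the rule's 1.0 kcal/mol; the ranking is the same both times: the trifluoromethyl member lies lower in electronic energy and in free energy.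

How often such an estimate holds was counted on some computed cases of the class; for further cases it may hold less often.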